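I look at the drawing and nothing else: `CO[C@H:8]([CH:2]=[CH2:7])[C@H:6](OC)[CH:1]=[CH2:4]>>CO/[CH:8]=[CH:2]\[CH2:7][CH2:4]/[CH:1]=[CH:6]\OC`. C8 and C6 are joined, and each holds a methoxy group. Next to C8 stands C2, the inner carbon of a vinyl group that ends in C7. Next to C6 stands C1, the inner carbon of a vinyl group that ends in C4. I commit to the bonds. C8-C6 breaks. C7-C4 forms. C2-C8 rises to a double bond, and C6-C1 rises to a double bond. C7-C2 drops to a single bond, and C1-C4 drops to a single bond. Each oxygen ends up on a carbon of a new double bond.

As drawn, from left to right, this step is a Cope rearrangement.

The reacting atoms form a ring of six atoms at the transition state, a chair.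

What should the methoxy groups do? The forecaster reasoned that each oxygen would delocalize the partial radical or cationic character on its carbon. The forecaster thought that repulsion between the oxygens would weaken C8-C6 in the reactant. The forecaster inferred that both methoxy groups would sit pseudoaxial in this chair at some cost. The forecaster judged that these effects would balance out to a barrier below that of the parent diene. On the energy of the whole step, the forecaster reasoned that each oxygen lone pair would conjugate with its new double bond. The forecaster expected relief at C8-C6 to add driving force. The forecaster concluded that the step should be clearly downhill.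

Now I need a convention. Here the level is ωB97M-V/def2-TZVP//B3LYP-D3(BJ)/def2-SVP in the gas phase, energies are told in electronic energy and a barrier is measured from the reactant at its lowest located minimum, save where something else is named.

I start with the bare climb. The calculation gives a barrier of 35.7 kcal/mol above the reactant at its lowest located minimum, in electronic energy at ωB97M-V/def2-TZVP//B3LYP-D3(BJ)/def2-SVP in the gas phase. The blind forecast of 29.0 kcal/mol for the barrier in electronic energy above the reactant at its lowest located minimum at ωB97M-V/def2-TZVP//B3LYP-D3(BJ)/def2-SVP in the gas phase turned out 6.7 kcal/mol too low.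

I go on to the next kind of energy. I note a barrier of 34.8 kcal/mol above the reactant at its lowest located minimum, in electronic energy with zero-point energy at ωB97M-V/def2-TZVP//B3LYP-D3(BJ)/def2-SVP in the gas phase. Enthalpy comes next, with a barrier of 34.2 kcal/mol above the reactant at its lowest located minimum, in enthalpy at ωB97M-V/def2-TZVP//B3LYP-D3(BJ)/def2-SVP in the gas phase. Then free energy, where I find a barrier of 35.8 kcal/mol above the reactant at its lowest located minimum, in free energy (harmonic, 1 atm) at ωB97M-V/def2-TZVP//B3LYP-D3(BJ)/def2-SVP in the gas phase. The low modes get their own treatment in a barrier of 35.5 kcal/mol above the reactant at its lowest located minimum, in free energy (low modes after Grimme, 1 atm) at ωB97M-V/def2-TZVP//B3LYP-D3(BJ)/def2-SVP in the gas phase.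

A standard state says at which concentration of the dissolved species a free energy is counted. For the harmonic treatment I have a barrier of 35.8 kcal/mol above the reactant at its lowest located minimum, in free energy (harmonic, 1 M) at ωB97M-V/def2-TZVP//B3LYP-D3(BJ)/def2-SVP in the gas phase. The low-mode treatment stands at a barrier of 35.5 kcal/mol above the reactant at its lowest located minimum, in free energy (low modes after Grimme, 1 M) at ωB97M-V/def2-TZVP//B3LYP-D3(BJ)/def2-SVP in the gas phase.

Now I keep the geometries and change the level. With the saddle point and the minima on both sides kept as optimised at B3LYP-D3(BJ)/def2-SVP, the barrier in electronic energy above the reactant at its lowest located minimum in the gas phase comes to 28.5 kcal/mol at B3LYP-D3(BJ)/def2-SVP, 33.7 kcal/mol at M06-2X/6-31G(d), 29.6 kcal/mol at PBE0-D3(BJ)/def2-TZVP, 35.0 kcal/mol at ωB97X-D/def2-TZVP and 35.7 kcal/mol at ωB97M-V/def2-TZVP. Going from B3LYP-D3(BJ)/def2-SVP to M06-2X/6-31G(d)//B3LYP-D3(BJ)/def2-SVP, in electronic energy in the gas phase, raises the barrier, counted from the reactant at its lowest located minimum, by 5.2 kcal/mol. Likewise, going from B3LYP-D3(BJ)/def2-SVP to PBE0-D3(BJ)/def2-TZVP//B3LYP-D3(BJ)/def2-SVP, in electronic energy in the gas phase, raises the barrier, counted from the reactant at its lowest located minimum, by 1.1 kcal/mol. And going from B3LYP-D3(BJ)/def2-SVP to ωB97X-D/def2-TZVP//B3LYP-D3(BJ)/def2-SVP, in electronic energy in the gas phase, raises the barrier, counted from the reactant at its lowest located minimum, by 6.5 kcal/mol.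

Where does the step lead? The calculation has a reaction energy that comes to -8.1 kcal/mol between the minima at the two ends of the path, in electronic energy at B3LYP-D3(BJ)/def2-SVP in the gas phase. The step shows a reaction energy that comes to -6.1 kcal/mol between the minima at the two ends of the path, in electronic energy at ωB97M-V/def2-TZVP//B3LYP-D3(BJ)/def2-SVP in the gas phase. I find a reaction energy that comes to -6.1 kcal/mol between the reactant and the product, each at its lowest located minimum, in electronic energy at ωB97M-V/def2-TZVP//B3LYP-D3(BJ)/def2-SVP in the gas phase. The blind forecast of -10.0 kcal/mol for the reaction energy in electronic energy between the reactant and the product, each at its lowest located minimum at ωB97M-V/def2-TZVP//B3LYP-D3(BJ)/def2-SVP in the gas phase turned out 3.9 kcal/mol too low.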